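Question: for the rearrangement of `N[C:1](=[O:7])/[C:6](O)=[CH:10]\[C:5]1=[CH:4][NH:9]1` into `[H]/N=C/c1cc(O)c(N)o1`, how high is the barrier, and by how much does it move when the level of theory is changed?

Answer. One bond has to be made and one has to be given up: C5-O7 forms and N9-C5 breaks. The labelled reaction is `N[C:1](=[O:7])/[C:6](O)=[CH:10]\[C:5]1=[CH:4][NH:9]1>>[H]/[N:9]=[CH:4]/[c:5]1[o:7][c:1](N)[c:6](O)[cH:10]1`. In the reactant, C5, C4 and N9 make up a three-membered ring, and C5 carries a chain that runs through C10 and C6 to the amide carbon C1, whose carbonyl oxygen is O7. When O7 attaches to C5, the atoms C5, O7, C1, C6 and C10 close a five-membered ring. When N9 lets go of C5, the small ring opens, and N9 stays attached to C4 alone, outside the new ring. The remaining bonds of the drawing then shift along. C1-O7 drops to a single bond. N9-C4 rises to a double bond. C5-C4 drops to a single bond and is the link between the new ring and the imine group of the product.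

The structures show what changes; they give no energy. How high is the climb to the saddle point of this step? Where does the product end of the path lie? What does the dispersion term contribute, and what does the change to another level do?

The convention comes before any number: barriers are counted from the minimum at the reactant end of the path; unless something else is named they are given in electronic energy, in the gas phase, at B3LYP-D3(BJ)/def2-SVP. With that settled, on the geometries optimised at B3LYP-D3(BJ)/def2-SVP, the saddle point's and those of the minima on both sides, the barrier in electronic energy above the minimum at the reactant end of the path in the gas phase comes to 13.5 kcal/mol at B3LYP-D3(BJ)/def2-SVP, 13.6 kcal/mol at B3LYP/def2-SVP and 17.9 kcal/mol at ωB97M-V/def2-TZVP. Concerning the dispersion term, at B3LYP-D3(BJ)/def2-SVP, in electronic energy, the D3(BJ) dispersion term moves the barrier, counted from the minimum at the reactant end of the path, by 0.1 kcal/mol, which counts as about the same. Going on to the third level, in electronic energy in the gas phase, the change from B3LYP-D3(BJ)/def2-SVP to ωB97M-V/def2-TZVP//B3LYP-D3(BJ)/def2-SVP raises the barrier, counted from the minimum at the reactant end of the path, by 4.4 kcal/mol.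

The product end of the path is treated in the same sequence of levels. For the geometry's own level the result is a -50.2 kcal/mol reaction energy in electronic energy between the minima at the two ends of the path at B3LYP-D3(BJ)/def2-SVP in the gas phase. Leaving the dispersion term out yields a -50.4 kcal/mol reaction energy in electronic energy between the minima at the two ends of the path at B3LYP/def2-SVP//B3LYP-D3(BJ)/def2-SVP in the gas phase. The third level returns a -49.5 kcal/mol reaction energy in electronic energy between the minima at the two ends of the path at ωB97M-V/def2-TZVP//B3LYP-D3(BJ)/def2-SVP in the gas phase.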